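When `C=[N+]([O-])c1ccccc1` adds across the triple bond of `C#CC`, which of the two orientations of the alkyne does the calculation favour, and what sets the two transition states apart?

Both paths start from the same two molecules and build the same kind of ring. In `c1ccc([N+:6](=[CH2:3])[O-:7])cc1`, C3 is double-bonded to N6, and N6 bears O7 and a phenyl ring. In `C[C:2]#[CH:8]`, the triple bond joins C2, which bears the methyl group, to C8, which bears a hydrogen. The atoms C3, N6 and O7 of the first molecule and the alkyne carbons C2 and C8 of the second close a ring of five atoms, and two new bonds form. In either product C3-N6 has dropped to a single bond, and the triple bond of the alkyne has become the double bond of the ring. No atom is lost and no hydrogen moves: C3 keeps its two hydrogens, C8 its one, and C2 its methyl group.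

The paths part at a single point, which alkyne carbon goes to which end of the first molecule. On the substituted carbon at oxygen path, C3-C8 and O7-C2 form: `c1ccc([N+:6](=[CH2:3])[O-:7])cc1.C[C:2]#[CH:8]>>C[C:2]1=[CH:8][CH2:3][N:6](c2ccccc2)[O:7]1`. On the substituted carbon at carbon path, C3-C2 and O7-C8 form: `c1ccc([N+:6](=[CH2:3])[O-:7])cc1.C[C:2]#[CH:8]>>C[C:2]1=[CH:8][O:7][N:6](c2ccccc2)[CH2:3]1`. In both rings O7 stands on one end of the new double bond and C3 on the other. The methyl group stands next to O7 in one product and next to C3 in the other.

Three things are open. How long are the new bonds at each transition state? How high is each barrier above the common starting point? And in which atoms do the two transition states differ?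

Each transition state holds the reacting atoms in a ring of five atoms. Where C8 meets C3 and C2 meets O7, the optimised structure has C3-C8 at 2.19 Å and O7-C2 at 2.25 Å at the transition state of the substituted carbon at oxygen path. The opposite orientation pairs C2 with C3 and C8 with O7, and its saddle point shows C3-C2 at 2.20 Å and O7-C8 at 2.16 Å at the transition state of the substituted carbon at carbon path.

With both saddle points described, the question of height comes next. For what comes now, barriers are counted from the separated molecules; unless something else is named they are given in electronic energy, in the gas phase, at ωB97M-V/def2-TZVP//B3LYP-D3(BJ)/def2-SVP. From the substituted carbon at carbon path to the substituted carbon at oxygen path the barrier in electronic energy above the separated molecules at ωB97M-V/def2-TZVP//B3LYP-D3(BJ)/def2-SVP in the gas phase goes down by 2.7 kcal/mol, from 13.0 kcal/mol to 10.3 kcal/mol. The substituted carbon at oxygen path is favoured over the substituted carbon at carbon path, of the paths computed.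

What sets the two saddle points apart? For the comparison of the structures, bond orders are Wiberg bond orders in the IAO basis and charges are IAO charges, at B3LYP-D3(BJ)/def2-SVP. As for their place on the way to the products, the transition state is early in both paths. The two ends of the first molecule have the same role in both orientations, and they are the natural atoms to read side by side. For its carbon end, the charge on C3 at the transition state of the substituted carbon at carbon path, -0.19 e, and that at the transition state of the substituted carbon at oxygen path, -0.18 e, are about the same. For its oxygen end, the charge on O7 at the transition state of the substituted carbon at carbon path, -0.44 e, is more positive than that at the transition state of the substituted carbon at oxygen path, -0.47 e.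

The alkyne carbons swap partners between the paths, and their charges are the next thing to read. With C8 meeting C3 and C2 meeting O7, the saddle point carries a charge of -0.27 e on C8 at the transition state of the substituted carbon at oxygen path and a charge of 0.04 e on C2. With C2 meeting C3 and C8 meeting O7, the saddle point carries a charge of -0.06 e on C2 at the transition state of the substituted carbon at carbon path and a charge of -0.17 e on C8.

What do the two ring products, `CC1=CCN(c2ccccc2)O1` and `CC1=CON(c2ccccc2)C1`, come to at the end of each path? The reaction energy in electronic energy between the separate, relaxed molecules of the two sides at ωB97M-V/def2-TZVP//B3LYP-D3(BJ)/def2-SVP in the gas phase on the substituted carbon at carbon path, -51.2 kcal/mol, is higher than that on the substituted carbon at oxygen path, -54.5 kcal/mol. Finally, the barrier in electronic energy above the separated molecules at B3LYP-D3(BJ)/def2-SVP in the gas phase on the substituted carbon at oxygen path, 5.3 kcal/mol, is lower than that on the substituted carbon at carbon path, 7.8 kcal/mol.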